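`Clc1ccc([N:5]=[N+:4]=[N-:8])cc1.CS[C:9]#[C:2]C`

What happens to the barrier of this azide cycloaddition when the group on C9 of the alkyne is changed from methylthio to trifluoromethyl?

Let us begin with what the drawing shows. The methylthio member is `Clc1ccc([N:5]=[N+:4]=[N-:8])cc1.CS[C:9]#[C:2]C>>CS[c:9]1[n:5](-c2ccc(Cl)cc2)[n:4][n:8][c:2]1C`. The azide `[N-:8]=[N+:4]=[N:5]c1ccc(Cl)cc1` carries its chlorophenyl ring on N5, and N8 is its terminal nitrogen. The alkyne `C[C:2]#[C:9]SC` has the methylthio group on C9 and a methyl group on C2. The alkyne of the other member, `C[C:2]#[C:9]C(F)(F)F`, has the trifluoromethyl group on C9 and the same methyl group on C2. Nothing else differs. The new bonds are N5-C9 and N8-C2, and both form in the same step. The varied group therefore sits directly on an atom that gains a bond. The product `CSc1c(C)nnn1-c1ccc(Cl)cc1` has a five-membered ring.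

The forecaster reasoned that a trifluoromethyl group on C9 would act as a strong inductive acceptor and lower the empty orbital of the alkyne. It thought the azide would then act through its filled orbital, which it mistakenly took to be centred on N8; in an azide that orbital is larger on the substituted nitrogen, here N5. On that mistaken premise, C2 should become the natural site for attack by N8, the supposed nucleophilic end. On the same premise, the forecaster judged the polarities of the two partners to be matched in the trifluoromethyl member. The forecaster argued that the methylthio group would raise the filled orbital of the alkyne rather than lower the empty one. It reasoned that a donor on C9 would make C2 electron-rich and, still mistaking N8 for the nucleophilic end, that this would work against bonding C2 to N8. The forecaster expected the trifluoromethyl member to have the lower barrier and guessed a size for the gap.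

What follows is electronic energy at ωB97M-V/def2-TZVP on geometries from B3LYP-D3(BJ)/def2-SVP in the gas phase, with each barrier counted from the separated molecules, wherever nothing else is named. The blind forecast that the trifluoromethyl member would have the lower barrier holds: the barrier in electronic energy above the separated molecules at ωB97M-V/def2-TZVP//B3LYP-D3(BJ)/def2-SVP in the gas phase for the methylthio member, 20.5 kcal/mol, is higher than that for the trifluoromethyl member, 18.6 kcal/mol. On the size of the gap, the blind forecast of 3.0 kcal/mol for the gap by which the trifluoromethyl member would lie below the other, both barriers taken in electronic energy above the separated molecules at ωB97M-V/def2-TZVP//B3LYP-D3(BJ)/def2-SVP in the gas phase, came out 1.1 kcal/mol too large, which counts as a hit. As a single difference between the members, the barrier in electronic energy above the separated molecules at ωB97M-V/def2-TZVP//B3LYP-D3(BJ)/def2-SVP in the gas phase of the methylthio member lies 1.9 kcal/mol above that of the trifluoromethyl member.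

Now we turn to the transition states, where the charges are IAO charges and the bond orders are of Wiberg's kind, in the IAO basis, at B3LYP-D3(BJ)/def2-SVP. The bond at the changed carbon is N5-C9, and its partner is N8-C2. At the transition state of the methylthio member, N8-C2 and N5-C9 are about equally far along, and N8-C2 and N5-C9 are about equally far along at the transition state of the trifluoromethyl member. On the position along the path, the transition state is early in both members. The two members are about the same in the mean share of their change in bond order that the two forming bonds have made, the charge on N5 and the charge on N8, all at the transition state. For how evenly the bonds change, the synchronicity at the transition state of the trifluoromethyl member, 0.96, is larger than that at the transition state of the methylthio member, 0.90. At the far end of the step, the reaction energy in electronic energy between the separate, relaxed molecules of the two sides at ωB97M-V/def2-TZVP//B3LYP-D3(BJ)/def2-SVP in the gas phase for the trifluoromethyl member, -70.6 kcal/mol, and that for the methylthio member, -70.2 kcal/mol, are about the same.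

The charges on the alkyne carbons remain. On the carbon that bears the varied group, the charge on C9 at the transition state of the methylthio member, -0.20 e, is more negative than that at the transition state of the trifluoromethyl member, -0.11 e. On the carbon that bears the methyl group, the charge on C2 at the transition state of the trifluoromethyl member, 0.02 e, is more positive than that at the transition state of the methylthio member, -0.05 e.

Does the charge on C2 go along with the barrier here?

In this pair the lower barrier in electronic energy above the separated molecules at ωB97M-V/def2-TZVP//B3LYP-D3(BJ)/def2-SVP in the gas phase goes with the more positive charge on C2 at the transition state.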